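The bonds to watch in `C(n1c(C)nn(-c2[c:8]c(ccc2Cl)N(C[CH:9]=[CH2:6])C(Nc2ccccc2)=O)c1=O)(F)F>>n1(-c2[c:8]3c(N(C[C@@H:9]3[CH2:6])C(=O)Nc3ccccc3)ccc2Cl)c(n(c(n1)C)C(F)F)=O` are C9-C8 and C6-C9. C9-C8 forms, joining the radical carbon C8 of the benzene ring to C9, the inner carbon of the allyl double bond. Nothing on the drawing breaks outright; C6-C9 becomes a single bond, leaving the unpaired electron on the methylene carbon C6 in the product. In kind, the step is a five-membered ring closure by an aryl radical onto an allyl group.

Now the neighbours. C8 stands between two substituted ring carbons: one carries the urea nitrogen, and the other carries the triazolone ring, with the chlorine on the next carbon along. The urea nitrogen also bears the allyl group, so the tether from C8 to C9 runs through a ring carbon, that nitrogen and a methylene carbon. C9 carries one hydrogen and C6.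

Those structures raise a few plain questions. How close do C8 and C9 come at the transition state? How much does the alkene bond stretch there, and how much in the product? What does the closure cost, and where does the step finish?

The transition state has a C9-C8 distance of 2.33 Å in the transition state, against C9-C8 at 1.52 Å at the product end of the path. The alkene bond appears as C6-C9 at 1.32 Å at the start of the path, C6-C9 at 1.34 Å at the transition state and C6-C9 at 1.48 Å at the end of the path.

On to the energies: the zero is the minimum at the start of the path, with gas-phase electronic energy. Energies and coordinates were obtained with the neural network potential OrbMol v2. The ring closure faces a barrier that comes to 5.2 kcal/mol. The step finishes with a reaction energy of -38.4 kcal/mol between the two end minima. The barrier comes from one initial conformer. The potential was fitted to ωB97M-V in def2-TZVPD.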